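`CC(=O)[C:8](C(C)=O)=[S+:7][O-:4].C[C:6]#[C:2]Br`

I start with what is drawn. C8 carries two acetyl groups, which puts a carbonyl carbon on each side of it. C8 is doubly bonded to S7. S7 bears a formal plus charge and is joined to O4, which bears a formal minus charge. That gives me a chain of three atoms, C8, S7 and O4, with the two charges on S7 and O4.

The other partner is small. C6 and C2 are joined by a triple bond. C6 bears a methyl group. C2 bears a bromine atom. Nothing else sits on those two carbons.

I write the change out: `CC(=O)[C:8](C(C)=O)=[S+:7][O-:4].C[C:6]#[C:2]Br>>CC(=O)[C:8]1(C(C)=O)[S:7][O:4][C:2](Br)=[C:6]1C`. As drawn, from left to right, this step is a 1,3-dipolar cycloaddition of a sulfine (a thiocarbonyl oxide) to an alkyne.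

Now I read the two sides against each other. C8-C6 forms. O4-C2 forms. C8-S7 drops to a single bond. C6-C2 is drawn triple on one side and double on the other. The formal charges on S7 and O4 are gone in the product. The methyl group stays on C6, the bromine stays on C2, and both acetyl groups stay on C8, which now carries four single bonds. The ring drawn in the product has five atoms: one sulfur, one oxygen and three carbons.

That settles the drawing. Three things are open. Where does the saddle point lie, how high is it, and is it early or late? I take them in turn along the path, and I fix the terms now. Bond orders are Wiberg bond orders in the IAO basis. What follows is electronic energy at B3LYP-D3(BJ)/def2-SVP in the gas phase, with each barrier counted from the complex of the two partners, wherever nothing else is named.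

Where does the transition state lie? The transition state comes at 38% of the stretch of the path in which the bonds change. I look at C8-C6 and O4-C2 at that spot. Once 38% of the stretch of the path in which the bonds change lies behind, the electronic energy at B3LYP-D3(BJ)/def2-SVP in the gas phase has come to 21.6 kcal/mol above the complex of the two partners; C8-C6 measures 2.30 Å (bond order 0.29), O4-C2 measures 2.07 Å (0.33).

How high is the climb? The calculation finds a barrier that comes to 21.6 kcal/mol in electronic energy above the complex of the two partners at B3LYP-D3(BJ)/def2-SVP in the gas phase, and beside it a barrier that comes to 29.4 kcal/mol in electronic energy above the complex of the two partners at ωB97M-V/def2-TZVP//B3LYP-D3(BJ)/def2-SVP in the gas phase.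

Is this transition state early or late? Early or late is judged here by the bond orders: on average the two forming bonds have come 30% of their way at the transition state (early under 40%, late over 60%), which makes it early; the place on the way, in per cent of the stretch, is a second measure. Along the path the bonds change in one stage.

I commit to that and move on along the path. The atoms to watch are still C8, C6, O4 and C2. Once 77% of the stretch of the path in which the bonds change lies behind, the electronic energy at B3LYP-D3(BJ)/def2-SVP in the gas phase has come to 7.3 kcal/mol below the complex of the two partners; C8-C6 measures 1.92 Å (bond order 0.74), O4-C2 measures 1.58 Å (0.88).

The path goes on beyond the point at 77% of that stretch: the energy there is still 46.4 kcal/mol above the minimum at the product end of the path. The calculation gives a reaction energy that comes to -53.7 kcal/mol in electronic energy between the minima at the two ends of the path at B3LYP-D3(BJ)/def2-SVP in the gas phase. The def2-SVP basis is too small for the bonds of oxidised sulfur. B3LYP-D3(BJ)/def2-SVP puts this step's reaction energy too low: on the same geometries ωB97M-V/def2-TZVP gives -48.2 kcal/mol.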